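In `C[Si](C)(C)O[C:7]1=[CH:6]C[CH:9]=[CH:2]1` the two ends of the diene are C6 and C9, joined through a methylene carbon in a ring of five atoms. C7 carries the trimethylsilyloxy group and stands next to the end C6. In `[CH:5]#[C:3]C#N` the cyano group stands on C3, and C5 carries a hydrogen. The step as drawn is `C[Si](C)(C)O[C:7]1=[CH:6]C[CH:9]=[CH:2]1.N#C[C:3]#[CH:5]>>C[Si](C)(C)O[C:7]1=[CH:2][C@H:9]2C[C@@H:6]1[CH:5]=[C:3]2C#N`. As drawn, from left to right, this step is a Diels-Alder reaction with an alkyne as the dienophile. C6-C5 forms and C9-C3 forms, and at the transition state the reacting atoms form a ring of six atoms. C7-C2 rises to a double bond, while C6-C7 and C2-C9 drop to single bonds and C3-C5 drops from a triple to a double bond.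

The forecaster reasoned that the silyloxy group would raise the highest occupied orbital of the diene. It reasoned that the cyano group would lower the lowest unoccupied orbital of the alkyne. The forecaster argued that the ring would hold the diene in its reactive conformation. This matched pair should therefore face an eased barrier. The forecaster reasoned that trading two pi bonds for two new carbon-carbon bonds would release energy. It expected the bridged product and the lost conjugation of the cyano group with a full triple bond to offset part of that gain. It judged that the new bonds would still dominate.

For the numbers that follow, energies are given in electronic energy at ωB97M-V/def2-TZVP//B3LYP-D3(BJ)/def2-SVP in the gas phase and a barrier is counted from the separated molecules, unless something else is named. The calculation gives a barrier of 14.7 kcal/mol in electronic energy above the separated molecules at ωB97M-V/def2-TZVP//B3LYP-D3(BJ)/def2-SVP in the gas phase. The blind forecast of 13.0 kcal/mol for the barrier in electronic energy above the separated molecules at ωB97M-V/def2-TZVP//B3LYP-D3(BJ)/def2-SVP in the gas phase was 1.7 kcal/mol too low, which counts as a hit.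

Zero-point energy is the vibrational energy that a molecule keeps even in its lowest state. With that term in the count, the step shows a barrier of 15.9 kcal/mol in electronic energy with zero-point energy above the separated molecules at ωB97M-V/def2-TZVP//B3LYP-D3(BJ)/def2-SVP in the gas phase. Enthalpy comes next, with a barrier of 15.3 kcal/mol in enthalpy above the separated molecules at ωB97M-V/def2-TZVP//B3LYP-D3(BJ)/def2-SVP in the gas phase. The step then shows a barrier of 26.6 kcal/mol in free energy (harmonic, 1 atm) above the separated molecules at ωB97M-V/def2-TZVP//B3LYP-D3(BJ)/def2-SVP in the gas phase. Treating the low modes separately brings a barrier of 27.4 kcal/mol in free energy (low modes after Grimme, 1 atm) above the separated molecules at ωB97M-V/def2-TZVP//B3LYP-D3(BJ)/def2-SVP in the gas phase. A change of standard state brings a barrier of 24.7 kcal/mol in free energy (harmonic, 1 M) above the separated molecules at ωB97M-V/def2-TZVP//B3LYP-D3(BJ)/def2-SVP in the gas phase. Both choices at once bring a barrier of 25.5 kcal/mol in free energy (low modes after Grimme, 1 M) above the separated molecules at ωB97M-V/def2-TZVP//B3LYP-D3(BJ)/def2-SVP in the gas phase.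

The next question is what other levels make of the same geometries. One set of structures, the saddle point and the minima on both sides as optimised at B3LYP-D3(BJ)/def2-SVP, gives a barrier in electronic energy above the separated molecules in the gas phase of 7.1 kcal/mol at B3LYP-D3(BJ)/def2-SVP, 11.2 kcal/mol at M06-2X/6-31G(d), 4.6 kcal/mol at PBE0-D3(BJ)/def2-SVP, 14.3 kcal/mol at ωB97X-D/def2-TZVP and 14.7 kcal/mol at ωB97M-V/def2-TZVP.

At B3LYP-D3(BJ)/def2-SVP, in electronic energy, the SMD (solvation model based on density) continuum model of acetonitrile in place of the gas phase lowers the barrier, counted from the separated molecules, by 2.7 kcal/mol. Finally, at B3LYP-D3(BJ)/def2-SVP, in electronic energy, the SMD (solvation model based on density) continuum model of toluene in place of the gas phase lowers the barrier, counted from the separated molecules, by 1.2 kcal/mol.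

The step leads on to the bridged product. The path has a reaction energy that comes to -38.1 kcal/mol in electronic energy between the minima at the two ends of the path at ωB97M-V/def2-TZVP//B3LYP-D3(BJ)/def2-SVP in the gas phase. The two sides have a reaction energy that comes to -41.3 kcal/mol in electronic energy between the separate, relaxed molecules of the two sides at ωB97M-V/def2-TZVP//B3LYP-D3(BJ)/def2-SVP in the gas phase. The blind forecast of -36.0 kcal/mol for the reaction energy in electronic energy between the separate, relaxed molecules of the two sides at ωB97M-V/def2-TZVP//B3LYP-D3(BJ)/def2-SVP in the gas phase was 5.3 kcal/mol too high.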